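Look at the groups on and next to the reacting atoms in this reaction: `CS[C:4](=[S:2])[O:6][C@@H:1](C(C)=O)[CH2:7]c1ccccc1>>CS[C:4]([SH:2])=[O:6].CC(=O)/[CH:1]=[CH:7]/c1ccccc1`. As drawn, from left to right, this step is a Chugaev elimination.

What does the reactant carry? C1 is a stereocentre, and it bears one hydrogen, an acetyl group, the oxygen O6 and the carbon C7. Now move to the neighbour. C7 is a methylene carbon with a phenyl ring and two hydrogens, and H7 is one of those two hydrogens. Where does O6 lead? It leads to C4, the central carbon of the thiocarbonyl group. C4 is joined to the sulfur S2 by a double bond and also carries a methylthio group.

What stands on the product side? You find two separate molecules. One is a small sulfur compound built on C4, which bears a methylthio group, the carbonyl oxygen O6 and a thiol group made up of S2 and the former H7. The other is a ketone: its acetyl group sits on C1, its phenyl ring sits on C7, and the double bond between those two carbons is drawn trans.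

Which bond is new? The S2-H7 bond forms, as H7 passes from C7 to S2. Which bonds are gone? The C7-H7 bond breaks. The C1-O6 bond breaks as well, and this is the link between the two product molecules. What happens to the bonds that remain? C1-C7 rises to a double bond, O6-C4 rises to a double bond, and C4-S2 drops to a single bond. At the transition state, H7, S2, C4, O6, C1 and C7 form a ring of six atoms.

The two levels differ in how the energy is computed, not in the structures: the geometries are those of B3LYP-D3(BJ)/def2-SVP; the energies are electronic, in the gas phase; reaction energies are differences between the separate, relaxed molecules of the two sides. This step's reaction energy reads -1.5 kcal/mol at B3LYP/def2-SVP and 9.0 kcal/mol at B3LYP-D3(BJ)/def2-SVP: the reaction energy shifts by +10.5 kcal/mol; the reaction energy's sign turns between the two levels. Within the class, over 148 counted steps, the median shift is +7.6 kcal/mol and eight of ten fall between +5.4 kcal/mol and +10.0 kcal/mol; among those counted, this step lies over that span. Given a further step of the class, add 7.6 kcal/mol to the value at B3LYP/def2-SVP, and the result estimates that step's reaction energy at B3LYP-D3(BJ)/def2-SVP; 2.4 kcal/mol is the margin (how far that span reaches from its median); what the margin covers is the shift's spread among the counted steps, not the error of either level. On this step: -1.5 kcal/mol plus 7.6 kcal/mol gives 6.1 kcal/mol; at B3LYP-D3(BJ)/def2-SVP the calculation gives 9.0 kcal/mol, a gap of 2.9 kcal/mol, outside the margin.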